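Which bonds change in this step, between which labelled atoms, and what does its barrier say for a further step of its class? The whole step as drawn is `C/[N:5]=[N+:7](\C)[N-:1]C(=O)C(F)(F)F.CCOC(=O)[C:6]#[CH:4]>>CCOC(=O)[C:6]1=[CH:4][N:1](C(=O)C(F)(F)F)[N:7](C)[N:5]1C`. N1 of the azimine bears a formal negative charge and a trifluoroacetyl group, whose carbonyl carbon is bonded directly to it. N7, the middle atom of the three-nitrogen chain, bears a formal positive charge and a methyl group. N5, at the other end of that chain, bears a second methyl group and is joined to N7 by a double bond. In the alkyne, C6 bears an ethyl ester group through the ester's carbonyl carbon, and C4 is the terminal carbon with one hydrogen. As drawn, from left to right, this step is a 1,3-dipolar cycloaddition of an azimine to an alkyne. N5-C6 forms between the methyl-bearing end of the chain and the ester-bearing carbon of the alkyne. N1-C4 forms in the same step, between the acylated end of the chain and the carbon with the hydrogen. The N5-N7 double bond drops to a single bond, and C6-C4 goes from a triple bond to a double bond. The product `CCOC(=O)[C:6]1=[CH:4][N:1](C(=O)C(F)(F)F)[N:7](C)[N:5]1C` is a five-membered ring of N5, N7, N1, C4 and C6, and it carries no formal charge on N7 or N1. The zero of every barrier is the separated molecules; the level is B3LYP-D3(BJ)/def2-SVP throughout, and the kind of energy is electronic; the structures are the gas-phase ones throughout, and a solvent model is laid on them in single-point calculations. This step has a barrier of 7.1 kcal/mol in a conductor-like polarizable continuum model of acetonitrile and one of 5.8 kcal/mol in the SMD (solvation model based on density) continuum model of acetonitrile; the shift with the change of model is -1.3 kcal/mol. Looking at all 418 counted steps of this class, the median shift of the barrier is -1.0 kcal/mol; eight of ten lie between -1.5 kcal/mol and -0.5 kcal/mol; this step is one of the counted; it lies within that span. As for a further step of this class, the barrier in the conductor-like model of acetonitrile less 1.0 kcal/mol serves as the estimate of the one in the SMD model of acetonitrile; that estimate has a margin of 0.5 kcal/mol, the span's greatest distance from the median; what the margin covers is the shift's spread among the counted steps, not a model's error. With this step's own numbers the rule reads 7.1 kcal/mol less 1.0 kcal/mol, or 6.1 kcal/mol, and the calculation in the SMD model of acetonitrile has 5.8 kcal/mol; the two lie 0.3 kcal/mol apart, inside the margin; with nothing taken off the gap would be 1.3 kcal/mol.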